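In `c1ccc([N+:8](=[CH2:3])[O-:9])cc1.c1coc([C:1]#[CH:6])n1>>c1ccc([N:8]2[CH2:3][C:1](c3ncco3)=[CH:6][O:9]2)cc1`, N8 carries a phenyl group and a formal positive charge, O9 on it bears a formal negative charge, and C3 is a methylene end double-bonded to N8. On the alkyne, C1 is bonded to the oxazole ring at the carbon between its nitrogen and oxygen, while C6 is the terminal carbon with its hydrogen. As drawn, from left to right, this step is a 1,3-dipolar cycloaddition of a nitrone to an alkyne. Two bonds form, C3-C1 and O9-C6, and a five-membered ring closes. C3-N8 drops to a single bond, and C1-C6 drops to a double bond.

From the structures one would expect the oxazole ring to lower the lowest unoccupied orbital of the alkyne. The forecaster reasoned that this orbital would have its largest coefficient on C6, and that a carbon-carbon bond at C1 would be the less favourable regiochemistry, a mistaken inference, since that coefficient favours the drawn pairing of C6 with O9, the nitrone's nucleophilic end. The forecaster expected distortion of the linear alkyne and lost translational and rotational freedom to raise the barrier. It reasoned that trading a triple bond and a nitrone double bond for two sigma bonds and a carbon-carbon double bond should make the step exothermic. The forecaster concluded that this regiochemistry should push the barrier up a little and the exothermicity down a little.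

For all that comes next, unless the sentence names something else, read every energy as electronic energy at ωB97M-V/def2-TZVP on geometries from B3LYP-D3(BJ)/def2-SVP in the gas phase and every barrier as measured from the separated molecules. The calculation assigns the step a 5.2 kcal/mol barrier above the separated molecules, in electronic energy at ωB97M-V/def2-TZVP//B3LYP-D3(BJ)/def2-SVP in the gas phase. The blind forecast of 16.5 kcal/mol for the barrier in electronic energy above the separated molecules at ωB97M-V/def2-TZVP//B3LYP-D3(BJ)/def2-SVP in the gas phase lies 11.3 kcal/mol over the calculated value.

The kind of energy comes first. With the vibrational zero point the step shows a 6.4 kcal/mol barrier above the separated molecules, in electronic energy with zero-point energy at ωB97M-V/def2-TZVP//B3LYP-D3(BJ)/def2-SVP in the gas phase. Enthalpy follows, with a 6.0 kcal/mol barrier above the separated molecules, in enthalpy at ωB97M-V/def2-TZVP//B3LYP-D3(BJ)/def2-SVP in the gas phase.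

The free energy of activation is the difference in Gibbs free energy between the saddle point and the state from which the count starts.

In the plain vibrational treatment the step has an 18.7 kcal/mol barrier above the separated molecules, in free energy (harmonic, 1 atm) at ωB97M-V/def2-TZVP//B3LYP-D3(BJ)/def2-SVP in the gas phase. The treatment of low modes then enters, with a 20.0 kcal/mol barrier above the separated molecules, in free energy (low modes after Grimme, 1 atm) at ωB97M-V/def2-TZVP//B3LYP-D3(BJ)/def2-SVP in the gas phase. A change of standard state leaves a 16.8 kcal/mol barrier above the separated molecules, in free energy (harmonic, 1 M) at ωB97M-V/def2-TZVP//B3LYP-D3(BJ)/def2-SVP in the gas phase, and beside it an 18.1 kcal/mol barrier above the separated molecules, in free energy (low modes after Grimme, 1 M) at ωB97M-V/def2-TZVP//B3LYP-D3(BJ)/def2-SVP in the gas phase.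

All these barriers start from molecules apart. The two partners also form a complex at the reactant end of the path, a minimum of its own. Counted from there, the step shows a 12.2 kcal/mol barrier above the complex of the two partners, in electronic energy at ωB97M-V/def2-TZVP//B3LYP-D3(BJ)/def2-SVP in the gas phase. Its free-energy counterpart is a 14.1 kcal/mol barrier above the complex of the two partners, in free energy (low modes after Grimme, 1 atm) at ωB97M-V/def2-TZVP//B3LYP-D3(BJ)/def2-SVP in the gas phase.

The path ends in the ring of `C1=C(c2ncco2)CN(c2ccccc2)O1`. The step shows a -52.5 kcal/mol reaction energy between the minima at the two ends of the path, in electronic energy at ωB97M-V/def2-TZVP//B3LYP-D3(BJ)/def2-SVP in the gas phase. The geometry method gives a -52.4 kcal/mol reaction energy between the minima at the two ends of the path, in electronic energy at B3LYP-D3(BJ)/def2-SVP in the gas phase. The calculation also has a -59.5 kcal/mol reaction energy between the separate, relaxed molecules of the two sides, in electronic energy at ωB97M-V/def2-TZVP//B3LYP-D3(BJ)/def2-SVP in the gas phase. The blind forecast of -36.0 kcal/mol for the reaction energy in electronic energy between the separate, relaxed molecules of the two sides at ωB97M-V/def2-TZVP//B3LYP-D3(BJ)/def2-SVP in the gas phase lies 23.5 kcal/mol over the calculated value.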